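What happens, bond by bond, in the step `CCOC(=O)/[CH:3]=[S+:2]/[O-:1].FC(F)(F)[C:7]#[CH:8]>>CCOC(=O)[C@@H:3]1[S:2][O:1][C:7](C(F)(F)F)=[CH:8]1`, and how high is its barrier?

C3-C8 and O1-C7 form, and the drawing shows no bond breaking. C3-S2 drops to a single bond, and C8-C7 drops to a double bond. S2-O1 is drawn single on both sides, while the formal charges on S2 and O1 are gone in the product. C3 carries the ester group and a hydrogen, C7 carries the trifluoromethyl group, and C8 carries a hydrogen. The atoms C3, S2 and O1 end up linked through C8 and C7, so the product holds a ring of five atoms. The step drawn here, read from left to right, is a 1,3-dipolar cycloaddition of a sulfine (a thiocarbonyl oxide) to an alkyne. This sulfine has two forms, and this step starts from the one with the larger group on carbon across from the oxygen; its barrier and reaction energy count from that form alone. Partner A is `CCOC(=O)/[CH:3]=[S+:2]/[O-:1]`, which bears O1, S2 and C3, and partner B is `[CH:8]#[C:7]C(F)(F)F`, which bears C7 and C8.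

How far apart are the atoms of the new bonds at the saddle point? The optimised structure has lengths of 2.20 Å for C3-C8 and 2.13 Å for O1-C7 at the transition state. The finished ring has a C3-C8 distance of 1.50 Å at the product end of the path and an O1-C7 distance of 1.35 Å. How much of each new bond exists at the saddle point, and where on the path does that place it? Bond orders are Wiberg bond orders in the IAO basis and charges are IAO charges, at B3LYP-D3(BJ)/def2-SVP. The bond order of C3-C8 at the transition state, 0.34, and that of O1-C7, 0.29, are about the same. The two forming bonds have made 30% of their change in bond order on average at the transition state, and the saddle point is early. And C3-S2, C8-C7 and S2-O1, how far have they moved? The calculation finds a bond order of 1.33 for C3-S2 at the transition state, a bond order of 2.49 for C8-C7 and a bond order of 1.19 for S2-O1. Does either partner hand electrons to the other on the way up? In the computed structure, partner A carries a net charge of -0.01 e on partner A at the transition state and partner B carries a net charge of 0.01 e on partner B at the transition state. The path has a single stage.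

How high is the climb? What follows is electronic energy at ωB97M-V/def2-TZVP on geometries from B3LYP-D3(BJ)/def2-SVP in the gas phase, with each barrier counted from the separated molecules, wherever nothing else is named. For this step the calculation gives a barrier of 20.0 kcal/mol above the separated molecules, in electronic energy at ωB97M-V/def2-TZVP//B3LYP-D3(BJ)/def2-SVP in the gas phase. What does bending each partner into shape cost, and what does their contact give back? The 12.0 kcal/mol of electronic energy to distort partner A, the 9.2 kcal/mol of electronic energy to distort partner B and the electronic interaction energy of -11.0 kcal/mol between them add up to the barrier of 10.2 kcal/mol in electronic energy above the separated molecules at B3LYP-D3(BJ)/def2-SVP in the gas phase. The electronic distortion energy of partner B at B3LYP-D3(BJ)/def2-SVP in the gas phase, 9.2 kcal/mol, is smaller than that of partner A, 12.0 kcal/mol. Where does the step end? The path closes with a reaction energy of -56.3 kcal/mol between the separate, relaxed molecules of the two sides, in electronic energy at ωB97M-V/def2-TZVP//B3LYP-D3(BJ)/def2-SVP in the gas phase.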